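Your question: which end of this three-atom chain bonds to which carbon of the alkyne, and how high is the barrier each way?

Let us begin with the drawing. One partner is `[CH:7]#[N+:4][NH-:5]`. Its chain has three heavy atoms: C7 at one end with a single hydrogen, N4 in the middle with the formal positive charge, and N5 at the other end with a single hydrogen and the formal negative charge. Neither end carries any further group. The other partner is `C[Si](C)(C)OC[C:2]#[CH:9]`. Its triple bond joins C9, which bears a hydrogen, to C2, which bears the silyloxymethyl group: a methylene attached to an oxygen, and that oxygen attached to a silicon with three methyl groups.

Each end of the chain has to find a carbon of the triple bond, and there are two ways to match them. That is the fork. On the substituted carbon at nitrogen path, drawn as `[CH:7]#[N+:4][NH-:5].C[Si](C)(C)OC[C:2]#[CH:9]>>C[Si](C)(C)OC[c:2]1[nH:5][n:4][cH:7][cH:9]1`, C7-C9 forms and N5-C2 forms. The product is `C[Si](C)(C)OCc1ccn[nH]1`, with the silyloxymethyl group on the ring carbon joined to the nitrogen that bears hydrogen. On the substituted carbon at carbon path, drawn as `[CH:7]#[N+:4][NH-:5].C[Si](C)(C)OC[C:2]#[CH:9]>>C[Si](C)(C)OC[c:2]1[cH:7][n:4][nH:5][cH:9]1`, C7-C2 forms and N5-C9 forms. The product is `C[Si](C)(C)OC[c:2]1[cH:7][n:4][nH:5][cH:9]1`, with the silyloxymethyl group on C2, which now sits between C7 and C9. Two bonds form on each path, and each product ring holds the five atoms C2, C9, C7, N4 and N5. What differs is which neighbours C2 and C9 receive.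

What would one guess from the structures alone? The forecaster thought that C7 would be the nucleophilic end of the chain. The forecaster judged that N5 would be the electrophilic and slimmer end. The forecaster reasoned that the silyloxymethyl group would polarize the alkyne and make C9 the electrophilic site. One would then expect C7 to pair with C9 and N5 with C2. The forecaster argued that the substituted carbon C2 would be most comfortable bonding to the slim nitrogen end. The forecaster expected that the substituted carbon at nitrogen path would have the lower barrier.

The setting, unless another is named: electronic energy, ωB97M-V/def2-TZVP//B3LYP-D3(BJ)/def2-SVP, the gas phase, with a barrier measured from the separated molecules. For the two barriers, the blind forecast that the substituted carbon at nitrogen path would have the lower barrier does not hold: the barrier in electronic energy above the separated molecules at ωB97M-V/def2-TZVP//B3LYP-D3(BJ)/def2-SVP in the gas phase on the substituted carbon at nitrogen path, 6.2 kcal/mol, and that on the substituted carbon at carbon path, 6.5 kcal/mol, are about the same. Set directly side by side, the barrier in electronic energy above the separated molecules at ωB97M-V/def2-TZVP//B3LYP-D3(BJ)/def2-SVP in the gas phase of the substituted carbon at carbon path and that of the substituted carbon at nitrogen path lie 0.3 kcal/mol apart, which counts as about the same. The substituted carbon at nitrogen path and the substituted carbon at carbon path lie too close to name a winner.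

Now to the saddle points themselves. In each of them the reacting atoms form a ring of five atoms. A word on terms: by bond order is meant the Wiberg bond order in the IAO basis, at B3LYP-D3(BJ)/def2-SVP. Take the pairing of C7 with C9 and N5 with C2, where the optimised structure shows lengths of 2.36 Å for C7-C9 and 2.37 Å for N5-C2 at the transition state of the substituted carbon at nitrogen path. Here, at the transition state of the substituted carbon at nitrogen path, C7-C9 and N5-C2 are about equally far along. Next comes the pairing of C7 with C2 and N5 with C9, where the optimised structure shows lengths of 2.29 Å for C7-C2 and 2.44 Å for N5-C9 at the transition state of the substituted carbon at carbon path. In this structure, at the transition state of the substituted carbon at carbon path, C7-C2 and N5-C9 are about equally far along. The transition state is early in both paths. Set beside each other, the two paths are about the same in the mean share of their change in bond order that the two forming bonds have made and the synchronicity, all at the transition state.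

The two products remain to compare. The reaction energy in electronic energy between the separate, relaxed molecules of the two sides at ωB97M-V/def2-TZVP//B3LYP-D3(BJ)/def2-SVP in the gas phase on the substituted carbon at nitrogen path, -114.4 kcal/mol, is lower than that on the substituted carbon at carbon path, -112.2 kcal/mol.

One more pair of barrier heights remains, from the method that supplied the geometries. Finally, the barrier in electronic energy above the separated molecules at B3LYP-D3(BJ)/def2-SVP in the gas phase on the substituted carbon at nitrogen path, 2.5 kcal/mol, and that on the substituted carbon at carbon path, 3.1 kcal/mol, are about the same.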